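Two bonds have to form and one has to break in `Fc1ccc([C:9]#[CH:5])cc1.C[S:3][OH:7]>>C[S@:3]([C:9](c1ccc(F)cc1)=[CH2:5])=[O:7]`: C5-H7 and C9-S3 are new, and O7-H7 is lost. As drawn, from left to right, this step is a syn addition of a sulfenic acid to an alkyne over five centres, giving the vinyl sulfoxide. In the acid `C[S:3][OH:7]`, the sulfur S3 carries a methyl group and O7, and O7 carries H7. In the alkyne `[CH:5]#[C:9]c1ccc(F)cc1`, the inner carbon C9 bears the fluorophenyl ring and the end carbon C5 bears a hydrogen. H7 passes from O7 to C5, and S3 binds C9, the carbon with the ring. The C5-C9 triple bond of the alkyne is drawn as a double bond in the product `C=C(c1ccc(F)cc1)[S@@](C)=O`, and the sulfur-oxygen link, drawn single in the acid, is drawn double in the sulfoxide.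

The saddle point of this step and the minima on both sides were optimised at B3LYP-D3(BJ)/def2-SVP, and every further level here is a single point on those structures. For the energies, here the level is B3LYP-D3(BJ)/def2-SVP in the gas phase, energies are told in electronic energy and a barrier is measured from the separated molecules, save where something else is named. How high is the barrier at this saddle point? What does each further level give on the same structures, and how far does each number stand from the one at the geometry's own level? The step carries a 6.4 kcal/mol barrier at B3LYP-D3(BJ)/def2-SVP in the gas phase, in electronic energy, above the separated molecules. Two levels of one family come next, differing from each other in basis set alone. The first of them yields a 13.7 kcal/mol barrier at B3LYP/6-31G(d)//B3LYP-D3(BJ)/def2-SVP in the gas phase, in electronic energy, above the separated molecules. The second yields a 13.6 kcal/mol barrier at B3LYP/def2-SVP//B3LYP-D3(BJ)/def2-SVP in the gas phase, in electronic energy, above the separated molecules. Two further levels use the basis set of the geometry. One of them assigns the step a 3.9 kcal/mol barrier at PBE0-D3(BJ)/def2-SVP//B3LYP-D3(BJ)/def2-SVP in the gas phase, in electronic energy, above the separated molecules. The other assigns it an 11.8 kcal/mol barrier at ωB97X-D/def2-SVP//B3LYP-D3(BJ)/def2-SVP in the gas phase, in electronic energy, above the separated molecules. The last level carries a further basis set, and it gives the step a 15.2 kcal/mol barrier at M06-2X/6-311+G(d,p)//B3LYP-D3(BJ)/def2-SVP in the gas phase, in electronic energy, above the separated molecules.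

What does the vinyl sulfoxide side of the step come to at each level? The geometry's own level assigns the step a reaction energy of -26.6 kcal/mol at B3LYP-D3(BJ)/def2-SVP in the gas phase, in electronic energy, between the separate, relaxed molecules of the two sides. The first family returns a reaction energy of -23.5 kcal/mol at B3LYP/6-31G(d)//B3LYP-D3(BJ)/def2-SVP in the gas phase, in electronic energy, between the separate, relaxed molecules of the two sides. Its second member returns a reaction energy of -18.6 kcal/mol at B3LYP/def2-SVP//B3LYP-D3(BJ)/def2-SVP in the gas phase, in electronic energy, between the separate, relaxed molecules of the two sides. The next level brings a reaction energy of -31.2 kcal/mol at PBE0-D3(BJ)/def2-SVP//B3LYP-D3(BJ)/def2-SVP in the gas phase, in electronic energy, between the separate, relaxed molecules of the two sides. Its partner on that basis set brings a reaction energy of -25.5 kcal/mol at ωB97X-D/def2-SVP//B3LYP-D3(BJ)/def2-SVP in the gas phase, in electronic energy, between the separate, relaxed molecules of the two sides. The last level closes the series with a reaction energy of -20.9 kcal/mol at M06-2X/6-311+G(d,p)//B3LYP-D3(BJ)/def2-SVP in the gas phase, in electronic energy, between the separate, relaxed molecules of the two sides.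

How far each barrier stands from the geometry's own level can now be stated, in the same order of levels. Within the first family, with B3LYP-D3(BJ)/def2-SVP as the reference, B3LYP/6-31G(d)//B3LYP-D3(BJ)/def2-SVP gives a barrier, counted from the separated molecules, that is 7.3 kcal/mol higher, in electronic energy in the gas phase. For its second basis set, with B3LYP-D3(BJ)/def2-SVP as the reference, B3LYP/def2-SVP//B3LYP-D3(BJ)/def2-SVP gives a barrier, counted from the separated molecules, that is 7.2 kcal/mol higher, in electronic energy in the gas phase. Among the levels on the basis set of the geometry, with B3LYP-D3(BJ)/def2-SVP as the reference, PBE0-D3(BJ)/def2-SVP//B3LYP-D3(BJ)/def2-SVP gives a barrier, counted from the separated molecules, that is 2.5 kcal/mol lower, in electronic energy in the gas phase. For the other level on that basis set, with B3LYP-D3(BJ)/def2-SVP as the reference, ωB97X-D/def2-SVP//B3LYP-D3(BJ)/def2-SVP gives a barrier, counted from the separated molecules, that is 5.4 kcal/mol higher, in electronic energy in the gas phase. Finally, with B3LYP-D3(BJ)/def2-SVP as the reference, M06-2X/6-311+G(d,p)//B3LYP-D3(BJ)/def2-SVP gives a barrier, counted from the separated molecules, that is 8.8 kcal/mol higher, in electronic energy in the gas phase. Outside that comparison, ωB97M-V/def2-TZVP, which benchmarks usually find more accurate, gives this step a barrier of 12.6 kcal/mol and a reaction energy of -31.1 kcal/mol on the same geometries.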